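`Cl[C:7]#[N+:9][N-:2]c1ccccc1.N#CC[N:8]=[CH2:6]`

Five atoms make up the ring in which the bonds change, C7, N9, N2, C6 and N8, as drawn in `Cl[C:7]#[N+:9][N-:2]c1ccccc1.N#CC[N:8]=[CH2:6]>>N#CC[N:8]1[C:7](Cl)=[N:9][N:2](c2ccccc2)[CH2:6]1`. The step drawn here, read from left to right, is a 1,3-dipolar cycloaddition of a nitrile imine to an imine. C7 carries the chlorine and binds N8, while N2 carries the phenyl ring and binds C6, and C7-N8 and N2-C6 are the two new bonds. N8-C6 drops to a single bond and C7-N9 from a triple to a double bond in the same step.

A sceptic has three things to settle before accepting any figure for this step. How high is the saddle point? In which kind of energy is that height given? From which zero is it counted? An answer needs a convention: the level is ωB97M-V/def2-TZVP//B3LYP-D3(BJ)/def2-SVP in the gas phase and the energies are given in electronic energy, unless something else is named; a barrier is counted from the separated molecules. On these terms the step has a barrier of 2.6 kcal/mol in electronic energy above the separated molecules at ωB97M-V/def2-TZVP//B3LYP-D3(BJ)/def2-SVP in the gas phase.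

Is that figure the whole answer? The next thing to know is what zero-point energy does to it. The calculation places the saddle point at a barrier of 3.6 kcal/mol in electronic energy with zero-point energy above the separated molecules at ωB97M-V/def2-TZVP//B3LYP-D3(BJ)/def2-SVP in the gas phase. Going from electronic energy to electronic energy with zero-point energy at B3LYP-D3(BJ)/def2-SVP in the gas phase moves the barrier, counted from the separated molecules, by 1.0 kcal/mol, which counts as about the same.

The enthalpy of activation is the enthalpy difference between the transition state and the chosen starting point. For this quantity the step has a barrier of 3.3 kcal/mol in enthalpy above the separated molecules at ωB97M-V/def2-TZVP//B3LYP-D3(BJ)/def2-SVP in the gas phase.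

What becomes of the count in free energy? The harmonic treatment brings a barrier of 15.9 kcal/mol in free energy (harmonic, 1 atm) above the separated molecules at ωB97M-V/def2-TZVP//B3LYP-D3(BJ)/def2-SVP in the gas phase. Going from electronic energy to free energy (harmonic, 1 atm) at B3LYP-D3(BJ)/def2-SVP in the gas phase raises the barrier, counted from the separated molecules, by 13.3 kcal/mol. Does the treatment of the low modes matter? Here the count comes to a barrier of 17.2 kcal/mol in free energy (low modes after Grimme, 1 atm) above the separated molecules at ωB97M-V/def2-TZVP//B3LYP-D3(BJ)/def2-SVP in the gas phase. Which standard state is meant also has to be known. For the other standard state the harmonic count is a barrier of 14.0 kcal/mol in free energy (harmonic, 1 M) above the separated molecules at ωB97M-V/def2-TZVP//B3LYP-D3(BJ)/def2-SVP in the gas phase, and the count with treated low modes is a barrier of 15.3 kcal/mol in free energy (low modes after Grimme, 1 M) above the separated molecules at ωB97M-V/def2-TZVP//B3LYP-D3(BJ)/def2-SVP in the gas phase.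

So far every figure has had the same zero. Does the step have a second one? A second count gives the step a barrier of 9.1 kcal/mol in electronic energy above the complex of the two partners at ωB97M-V/def2-TZVP//B3LYP-D3(BJ)/def2-SVP in the gas phase. The free-energy counterpart is a barrier of 11.6 kcal/mol in free energy (harmonic, 1 M) above the complex of the two partners at ωB97M-V/def2-TZVP//B3LYP-D3(BJ)/def2-SVP in the gas phase. How far apart do the two zeros lie? Counted from the complex of the two partners the barrier in electronic energy at B3LYP-D3(BJ)/def2-SVP in the gas phase is 8.1 kcal/mol higher than counted from the separated molecules. Keep basis-set superposition in mind: with a double-zeta basis, partners that sit close use each other's basis functions, so the complex and the saddle point both come out a few kcal/mol too low relative to the separated molecules.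

Where does the step lead? The path has a reaction energy of -57.3 kcal/mol in electronic energy between the minima at the two ends of the path at B3LYP-D3(BJ)/def2-SVP in the gas phase. The step has a reaction energy of -62.2 kcal/mol in electronic energy between the minima at the two ends of the path at ωB97M-V/def2-TZVP//B3LYP-D3(BJ)/def2-SVP in the gas phase.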